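The first reactant, `[CH:1]#[N+:2][CH2-:9]`, is a chain of three heavy atoms: a terminal carbon C1 that carries one hydrogen, a central nitrogen N2 drawn with a positive formal charge, and a methylene carbon C9 drawn with a negative formal charge. The second reactant, `[CH2:5]=[C:6](C)C(F)(F)F`, is an alkene. Its carbon C6 bears a methyl group and a trifluoromethyl group, while its other end, C5, is an unsubstituted methylene carbon. The labelled reaction is `[CH:1]#[N+:2][CH2-:9].C[C:6](C(F)(F)F)=[CH2:5]>>C[C@:6]1(C(F)(F)F)[CH:1]=[N:2][CH2:9][CH2:5]1`. Two bonds form: C1-C6 is a new bond that joins the hydrogen-bearing end of the three-atom chain to the disubstituted alkene carbon, and C9-C5 is a new bond that joins the two methylene ends. The alkene bond C6-C5 drops to a single bond. The product `C[C@:6]1(C(F)(F)F)[CH:1]=[N:2][CH2:9][CH2:5]1` is a ring of five atoms, in which C6 has become a quaternary stereocentre that still holds the methyl group and the trifluoromethyl group, and in which C1 and N2 are drawn with a double bond between them.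

The structures as drawn fix which atoms are joined, but they give no energy. How high does the saddle point of this ring closure lie above the two free reactants? How does that height read when the energy is evaluated again by other methods? The saddle point and the minima on both sides were optimised once, and every other level enters as a single point on those structures. The convention comes first: the level is B3LYP-D3(BJ)/def2-SVP in the gas phase and the energies are given in electronic energy, unless something else is named; a barrier is counted from the separated molecules.

At the geometry's own level the step has a barrier of 2.5 kcal/mol in electronic energy above the separated molecules at B3LYP-D3(BJ)/def2-SVP in the gas phase. The single point without the dispersion term and with another basis set yields a barrier of 7.7 kcal/mol in electronic energy above the separated molecules at B3LYP/6-31G(d)//B3LYP-D3(BJ)/def2-SVP in the gas phase. For the next method in the series the result is a barrier of 3.3 kcal/mol in electronic energy above the separated molecules at M06-2X/6-311+G(d,p)//B3LYP-D3(BJ)/def2-SVP in the gas phase. The remaining one assigns the step a barrier of 4.6 kcal/mol in electronic energy above the separated molecules at ωB97X-D/def2-SVP//B3LYP-D3(BJ)/def2-SVP in the gas phase.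

The reaction energies are taken in the same order. The ring closure has a reaction energy in electronic energy between the separate, relaxed molecules of the two sides at B3LYP-D3(BJ)/def2-SVP in the gas phase that comes to -70.9 kcal/mol. The second evaluation affords a reaction energy in electronic energy between the separate, relaxed molecules of the two sides at B3LYP/6-31G(d)//B3LYP-D3(BJ)/def2-SVP in the gas phase that comes to -68.0 kcal/mol. Then comes a reaction energy in electronic energy between the separate, relaxed molecules of the two sides at M06-2X/6-311+G(d,p)//B3LYP-D3(BJ)/def2-SVP in the gas phase that comes to -76.3 kcal/mol. The series closes with a reaction energy in electronic energy between the separate, relaxed molecules of the two sides at ωB97X-D/def2-SVP//B3LYP-D3(BJ)/def2-SVP in the gas phase that comes to -80.1 kcal/mol.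

What remains is the difference of each barrier from that of the optimisation level. Set against B3LYP-D3(BJ)/def2-SVP, B3LYP/6-31G(d)//B3LYP-D3(BJ)/def2-SVP raises the barrier, counted from the separated molecules, by 5.2 kcal/mol, both in electronic energy in the gas phase. Set against B3LYP-D3(BJ)/def2-SVP, M06-2X/6-311+G(d,p)//B3LYP-D3(BJ)/def2-SVP moves the barrier, counted from the separated molecules, by 0.8 kcal/mol, which counts as about the same, both in electronic energy in the gas phase. Set against B3LYP-D3(BJ)/def2-SVP, ωB97X-D/def2-SVP//B3LYP-D3(BJ)/def2-SVP raises the barrier, counted from the separated molecules, by 2.1 kcal/mol, both in electronic energy in the gas phase.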